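`O=[C:7]1[O:5][CH2:9][CH:1]=[CH:3][C@H:2]1c1ccncc1`

In this case the reacting atoms can be sorted by what they carry in the lactone as drawn. C2 is the ring carbon that bears the pyridine ring, attached at the carbon opposite the ring nitrogen, and it also carries one hydrogen. C2 is bonded to the carbonyl carbon C7, which carries the carbonyl oxygen and the ring oxygen O5. O5 is joined to the methylene carbon C9, and C9 is joined to C1. C1 and C3 share the ring double bond, and C3 is bonded to C2, so the ring closes. The ring has six members.

As drawn, the step is `O=[C:7]1[O:5][CH2:9][CH:1]=[CH:3][C@H:2]1c1ccncc1>>O=[C:7]=[O:5].c1cc(/[CH:2]=[CH:3]\[CH:1]=[CH2:9])ccn1`. The step drawn here, read from left to right, is a retro-hetero-Diels-Alder loss of carbon dioxide from a 3,6-dihydro-2-pyranone to a diene. On the right, C7 and O5 stand in carbon dioxide, and the diene chain runs C2, C3, C1, C9 with the pyridine ring on C2. Two bonds break, C2-C7 and C9-O5. C2-C3 rises to a double bond, C1-C9 rises to a double bond and O5-C7 rises to a double bond, while C3-C1 drops to a single bond.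

A blind forecast was made from the structures alone, with no number of the calculation in view. The forecaster reasoned that nothing would have to add from outside and that no intermediate would be needed. It expected one transition state on one continuous stage. It reasoned that two sigma bonds would be stretched at once. It expected the barrier to carry that cost, with the stability of carbon dioxide paying off only past the saddle.

The forecaster reasoned that C2 would take on radical or carbanion-like character as C2-C7 lengthened. That character should spread into the pyridine ring and into the developing allyl unit through C3 and C1. The forecaster reasoned that C9-O5 would find no comparable help at a plain methylene carbon. It concluded that C2-C7 would run ahead and that C9-O5 would catch up later.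

The forecaster thought that conjugative stabilization would grow as the bonds stretched. It expected both sigma bonds to be long at the saddle and the new pi bonds to be only partly formed. It judged that the transition state would be late, closer to the diene and carbon dioxide than to the lactone.

Now the path itself can be followed from the lactone onward. What follows is electronic energy at B3LYP-D3(BJ)/def2-SVP in the gas phase wherever nothing else is named, with each barrier counted from the minimum at the reactant end of the path. Bond orders are Wiberg bond orders in the IAO basis and charges are IAO charges. How many stages does the path have? The blind forecast that the path would run in one stage holds: the path runs in one stage.

The atoms to watch on the climb are the two ends of each breaking sigma bond, C2 with C7 and C9 with O5. At 50% of the stretch of the path in which the bonds change the electronic energy at B3LYP-D3(BJ)/def2-SVP in the gas phase is 41.0 kcal/mol above the minimum at the reactant end of the path, with C2-C7 at 1.84 Å (bond order 0.56), C9-O5 at 2.11 Å (0.33).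

Where, then, does the transition state lie? The transition state lies at 52% of the stretch of the path in which the bonds change. The blind forecast that the transition state would be late does not hold: judged by how far the bond changes have come, the transition state is central.

How high is that saddle? The calculation gives a barrier in electronic energy above the minimum at the reactant end of the path at B3LYP-D3(BJ)/def2-SVP in the gas phase that comes to 41.1 kcal/mol. Beside it stands a barrier in electronic energy above the minimum at the reactant end of the path at ωB97M-V/def2-TZVP//B3LYP-D3(BJ)/def2-SVP in the gas phase that comes to 47.4 kcal/mol. The blind forecast of 36.0 kcal/mol for the barrier in electronic energy above the minimum at the reactant end of the path at B3LYP-D3(BJ)/def2-SVP in the gas phase lies 5.1 kcal/mol under the calculated value.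

Do the two sigma bonds change together or one after the other? At the transition state, C9-O5 is further along than C2-C7. C9-O5 is half changed at 41% of the stretch of the path in which the bonds change, and C2-C7 is half changed at 57% of that stretch. On the sequence of the two bond changes, the blind forecast that C2-C7 would change before C9-O5 along the path does not hold: along the path C9-O5 changes before C2-C7.

The eye then moves on along the stretch, to a point near its close, where the same two sigma bonds are again the ones to read. At 98% of the stretch of the path in which the bonds change the electronic energy at B3LYP-D3(BJ)/def2-SVP in the gas phase is 18.0 kcal/mol above the minimum at the reactant end of the path, with C2-C7 at 2.39 Å (bond order 0.08), C9-O5 at 2.42 Å (0.03). At 98% of that stretch the path is not yet at its end: the energy there lies 20.9 kcal/mol above the minimum at the product end of the path. The step comes with a -2.9 kcal/mol reaction energy in electronic energy between the minima at the two ends of the path at B3LYP-D3(BJ)/def2-SVP in the gas phase.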